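Question: for the rearrangement `CC[C@@H:5](C)[NH:1][CH:9]=[O:6]>>[H]/[N:1]=[CH:9]/[O:6][C@H:5](C)CC`, how high is the barrier at the level that gave the geometries, and by how much does it move when other levels are applied to those geometries?

Two bonds have to change partners. C5-O6 forms and C5-N1 breaks. In the reactant `CC[C@@H:5](C)[NH:1][CH:9]=[O:6]` the secondary carbon C5 is bonded to N1, N1 is bonded to the formyl carbon C9, and C9 carries the doubly bonded O6. In the product `[H]/[N:1]=[CH:9]/[O:6][C@H:5](C)CC` the same carbon C5 hangs on O6. The drawn structures show what goes with this: N1-C9 rises to a double bond, and C9-O6 drops to a single bond. The hydrogen on N1 stays where it is, and so does the hydrogen on C9.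

C5 leaves one end of the three-atom chain N1, C9, O6 and arrives at the other end. At the saddle point the reacting atoms C5, N1, C9 and O6 form a ring of four atoms.

Three things are open. How high is the climb to this four-membered arrangement? How does the product compare in energy with the reactant? How much does each answer depend on the level chosen?

The saddle point and the minima on both sides were optimised at B3LYP-D3(BJ)/def2-SVP; every other level is a single point on those structures. As for the convention, what follows is electronic energy at B3LYP-D3(BJ)/def2-SVP in the gas phase wherever nothing else is named, with each barrier counted from the minimum at the reactant end of the path.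

For the geometry's own level the calculation gives a barrier in electronic energy above the minimum at the reactant end of the path at B3LYP-D3(BJ)/def2-SVP in the gas phase that comes to 68.5 kcal/mol. The same level gives a 19.2 kcal/mol reaction energy in electronic energy between the minima at the two ends of the path at B3LYP-D3(BJ)/def2-SVP in the gas phase.

Next comes the level of the same name taken without the dispersion term. Here the calculation gives a barrier in electronic energy above the minimum at the reactant end of the path at B3LYP/def2-SVP//B3LYP-D3(BJ)/def2-SVP in the gas phase that comes to 69.3 kcal/mol. In the comparison, set against B3LYP-D3(BJ)/def2-SVP, B3LYP/def2-SVP//B3LYP-D3(BJ)/def2-SVP moves the barrier, counted from the minimum at the reactant end of the path, by 0.8 kcal/mol, which counts as about the same, both in electronic energy in the gas phase. Between the two ends it gives a 19.3 kcal/mol reaction energy in electronic energy between the minima at the two ends of the path at B3LYP/def2-SVP//B3LYP-D3(BJ)/def2-SVP in the gas phase.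

The third level differs from the other two in both parts of its name. For the step from reactant to product the calculation gives a 17.2 kcal/mol reaction energy in electronic energy between the minima at the two ends of the path at ωB97M-V/def2-TZVP//B3LYP-D3(BJ)/def2-SVP in the gas phase. For the climb it gives a barrier in electronic energy above the minimum at the reactant end of the path at ωB97M-V/def2-TZVP//B3LYP-D3(BJ)/def2-SVP in the gas phase that comes to 69.9 kcal/mol. In the comparison, set against B3LYP-D3(BJ)/def2-SVP, ωB97M-V/def2-TZVP//B3LYP-D3(BJ)/def2-SVP raises the barrier, counted from the minimum at the reactant end of the path, by 1.4 kcal/mol, both in electronic energy in the gas phase.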